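Student: In `CC/[CH:4]=[CH:1]/[CH2:8][O:3][C:6](N(C)C)=[CH2:7]>>CC[C@@H:4]([CH2:7][C:6](N(C)C)=[O:3])[CH:1]=[CH2:8]`, how does the rearrangement run along its path, and where does the top of the climb lie?

Start with what the drawing of `CC/[CH:4]=[CH:1]/[CH2:8][O:3][C:6](N(C)C)=[CH2:7]` shows. C6 carries a dimethylamino group, is bonded to the oxygen O3 and has a double bond to the methylene end C7. O3 is tied through the methylene C8 to the double bond between C1 and C4, and C4 bears an ethyl group. In the product `CC[C@@H:4]([CH2:7][C:6](N(C)C)=[O:3])[CH:1]=[CH2:8]` C4 has become a stereocentre joined to C7, C6 belongs to a dimethylamide group, and C1 and C8 make a terminal vinyl group. Read as bonds: C7-C4 forms and O3-C8 breaks. C6-O3 rises to a double bond, as does C8-C1. C7-C6 drops to a single bond, and C1-C4 does likewise. The reacting atoms form a ring of six atoms at the transition state, in a chair shape.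

What would one expect from the structures alone? The forecaster reasoned that the dimethylamino group on C6 pushes electron density toward C7. It reasoned that the same group steadies the positive charge building on C6, so the barrier should lie below that of a plain allyl vinyl ether. The forecaster thought that a nucleophilic C7 would reach C4 while the carbon-oxygen bond had stretched only slightly, so C7-C4 was expected to change before O3-C8. The forecaster judged the step to be strongly exothermic, since a weak carbon-oxygen single bond and a carbon-carbon pi bond would be traded for an amide carbonyl and a carbon-carbon sigma bond. From that it inferred that the transition state would be early. With one transition state and no plateau in between, the path was expected to run in one stage.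

Now the calculation, with two conventions stated beforehand. For the energies, the level is B3LYP-D3(BJ)/def2-SVP in the gas phase and the energies are given in electronic energy, unless something else is named; a barrier is counted from the minimum at the reactant end of the path. For the bonds, by bond order is meant the Wiberg bond order in the IAO basis.

Follow the path from the reactant end and watch the two sigma bonds of the ring. At the top of the profile look at the gap between C7 and C4 and at the stretch of the carbon-oxygen bond: at 38% of the stretch of the path in which the bonds change the electronic energy at B3LYP-D3(BJ)/def2-SVP in the gas phase is 18.9 kcal/mol above the minimum at the reactant end of the path, with C7-C4 at 2.39 Å (bond order 0.29), O3-C8 at 1.87 Å (0.47). The climb comes out as an 18.9 kcal/mol barrier in electronic energy above the minimum at the reactant end of the path at B3LYP-D3(BJ)/def2-SVP in the gas phase. A single-point energy on the same geometry yields a 24.2 kcal/mol barrier in electronic energy above the minimum at the reactant end of the path at ωB97M-V/def2-TZVP//B3LYP-D3(BJ)/def2-SVP in the gas phase. On the height, the blind forecast of 24.0 kcal/mol for the barrier in electronic energy above the minimum at the reactant end of the path at B3LYP-D3(BJ)/def2-SVP in the gas phase lies 5.1 kcal/mol over the calculated value.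

Where along the bond changes does this summit stand? The blind forecast that the transition state would be early holds: judged by how far the bond changes have come, the transition state is early. Concerning the sequence of the two sigma bonds, the forecast that C7-C4 would change before O3-C8 along the path has the numbers leaning against it: at the summit they put O3-C8 ahead, though not by enough on every measure for a firm call.

Past the summit, keep your eye on the same two distances until the bond changes are over. There, at 100% of the stretch of the path in which the bonds change the electronic energy at B3LYP-D3(BJ)/def2-SVP in the gas phase is 16.4 kcal/mol below the minimum at the reactant end of the path, with C7-C4 at 1.67 Å (bond order 0.91), O3-C8 at 2.41 Å (0.04). As to the form of the whole profile, the blind forecast that the path would run in one stage holds: the path has a single stage.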